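In the step `C[C@@H:8]1[CH:1]=[C:3](c2cccc(C#N)c2)[CH2:5][N:2]=[N:4]1>>C/[CH:8]=[CH:1]\[C:3](c1cccc(C#N)c1)=[CH2:5].[N:2]#[N:4]`, C8 carries a methyl group and C3 an aryl group, a phenyl ring with a cyano group meta to the point of attachment. As drawn, from left to right, this step is a retro-Diels-Alder loss of dinitrogen from a 3,6-dihydropyridazine to a diene. The reactant `C[C@@H:8]1[CH:1]=[C:3](c2cccc(C#N)c2)[CH2:5][N:2]=[N:4]1` is built on a six-membered ring holding two adjacent nitrogen atoms. N2 and N4 are joined by a double bond, as are C1 and C3. C8 is a stereocentre as drawn, with one hydrogen beside the methyl group, and it closes the ring through its bond to N4. C5 is a methylene carbon, bonded to N2 on the other side of the nitrogen pair. The product side holds two molecules: the open-chain diene `[CH2:5]=[C:3](/[CH:1]=[CH:8]\C)c1cccc(C#N)c1` and dinitrogen, `[N:2]#[N:4]`. Two bonds break, C8-N4 and C5-N2, and these are the two links between the nitrogen pair and the carbon atoms. No bond forms between atoms that were unconnected in the reactant. N2-N4 rises to a triple bond. C8-C1 rises to a double bond, and C3-C5 rises to a double bond. C1-C3 drops to a single bond, which joins the two double bonds of the diene. C8 is no longer a stereocentre: the new double bond at C8-C1 is drawn with the methyl group and C3 cis to each other. C5 is a terminal methylene carbon of the diene. Both reaction energies are taken between the separate, relaxed molecules of the two sides, the reactant side's energy being taken off the product side's; everything here is at B3LYP-D3(BJ)/def2-SVP in the gas phase, the geometries and harmonic frequencies too; in this class one molecule becomes two; free energies are for ideal gases at 298.15 K, each species at 1 atm. The electronic reaction energy of this step, -28.7 kcal/mol, becomes -43.4 kcal/mol in free energy: the correction amounts to -14.7 kcal/mol. The entropy term alone comes to -12.4 kcal/mol: two molecules move and turn freely where one did, and what was vibration is now free motion; the remaining -2.3 kcal/mol of the correction comes from zero-point energy and thermal enthalpy. Over all 8,144 computed steps in which one molecule becomes two, whatever their class, none larger than 24 non-hydrogen atoms, the correction has a median of -15.1 kcal/mol, and four in five lie between -17.1 kcal/mol and -13.3 kcal/mol; so a step of no known class is estimated by its electronic reaction energy less 15.1 kcal/mol, with 2.0 kcal/mol as the margin. That margin comes from the steps counted, most of which lose a small molecule, and does not hold for every class: many steps that split a molecule take off about 18 kcal/mol. Counting this class alone, 345 steps give a median correction of -14.8 kcal/mol, four in five between -15.4 kcal/mol and -14.1 kcal/mol; this step lies inside that range. With the class known, take 14.8 kcal/mol off a further step's electronic reaction energy to get the one in free energy, with a margin of 0.7 kcal/mol, that range's farthest reach from its median; such a margin covers the correction alone and says nothing of how accurate either reaction energy is. For this step the coarser estimate is -43.8 kcal/mol, the computed value -43.4 kcal/mol: 0.4 kcal/mol away, inside the coarser rule's margin of 2.0 kcal/mol. The class's rule yields -28.7 kcal/mol less 14.8 kcal/mol, that is -43.5 kcal/mol, and leaves 0.1 kcal/mol to the computed -43.4 kcal/mol: inside the class's margin of 0.7 kcal/mol; here the class's rule comes nearer.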